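`CC(=O)[C:9](=[CH2:6])[CH2:2][CH2:8][CH3:5]`

The ketone carries its acetyl group on C9, the alkene carbon that also holds the methylene end C6 and a propyl chain: `CC(=O)[C:9](=[CH2:6])[CH2:2][CH2:8][CH3:5]>>[CH2:5]=[CH2:8].CC(=O)[C:9]([CH3:6])=[CH2:2]`. The steps classed with this one are steps that start from one molecule, taken from two public data sets and computed anew; they share one pattern of bonds with it: a carbon-hydrogen bond forms, a carbon-carbon bond breaks, a carbon-hydrogen bond breaks, two carbon-carbon single bonds become double bonds and a carbon-carbon double bond becomes a single bond. Of a structure only the changing bonds, and which of them have an atom in common, decide on membership; 10 non-hydrogen atoms is the largest member's size.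

The starting material, `[CH2:6]=[C:9]([CH2:2][CH2:8][CH3:5])C(C)=O`, has one carbon-carbon double bond, C6-C9, and C9 is bonded directly to the carbonyl carbon. The propyl chain runs from C9 through the methylene carbons C2 and C8 to C5, a methyl end. C5 bears three hydrogens, H5 among them, and C6 bears two. Only hydrogens sit on C2, C8, C5 and C6 beyond the bonds of the chain and the alkene. On the hydrogen's side of the change, H5-C5 breaks and C6-H5 forms. In the chain, C2-C8 breaks, which splits the chain in two. C8-C5 rises to a double bond, and these two carbons come away as ethene, `[CH2:5]=[CH2:8]`. C9-C2 rises to a double bond and C6-C9 drops to a single bond. The other product, `[CH2:2]=[C:9]([CH3:6])C(C)=O`, is a ketone in which C6 is a methyl group on C9 and C2 is the methylene end of the new alkene. At the saddle point, C6, C9, C2, C8, C5 and H5 form a ring of six atoms.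

Gas phase, electronic energies, barriers from the minimum at the reactant end of the path; the geometries come from B3LYP-D3(BJ)/def2-SVP. The barrier of this step: 57.9 kcal/mol at M06-2X/def2-TZVP; 59.4 kcal/mol at ωB97M-V/def2-TZVP; the move, +1.5 kcal/mol. Eight of ten of the 50 steps of its class computed alike show a move between -0.1 kcal/mol and +2.0 kcal/mol, with a median of +1.3 kcal/mol: this step lies inside that span. The class's median move, +1.3 kcal/mol, is smaller than the allowance, so it is the allowance that counts; for a next step of this class computed alike, add the class's median to its barrier at M06-2X/def2-TZVP and allow 1.4 kcal/mol either way for the barrier at ωB97M-V/def2-TZVP: of the steps counted, eight of ten or more bear that out. Taken as it is, this step's barrier at M06-2X/def2-TZVP misses the one at ωB97M-V/def2-TZVP by 1.5 kcal/mol; adding the median gives 59.2 kcal/mol and leaves 0.2 kcal/mol: within the allowance. The 50 steps counted include this step.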